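`c1ccc([N+:5](=[CH2:3])[O-:1])cc1.O=C[CH:9]=[CH2:7]>>O=C[C@@H:9]1[O:1][N:5](c2ccccc2)[CH2:3][CH2:7]1`

`c1ccc([N+:5](=[CH2:3])[O-:1])cc1.CO[CH:9]=[CH2:7]>>CO[C@H:9]1[O:1][N:5](c2ccccc2)[CH2:3][CH2:7]1`

Each of the two reactions drawn here, read from left to right, is a 1,3-dipolar cycloaddition of a nitrone to an alkene.

The one change between the two drawings is the group on C9 of the alkene: the formyl member has a formyl group there, a carbon double-bonded to oxygen and carrying one hydrogen, and the methoxy member has a methoxy group, an oxygen carrying a methyl. Both members share the same nitrone. Its methylene carbon C3 is double-bonded to the positively charged nitrogen N5, which also carries a phenyl ring and the negatively charged oxygen O1. In each alkene, C7 is the methylene end and C9 is the substituted carbon. In both reactions two new bonds form, C3-C7 and O1-C9. C3-N5 drops to a single bond, and so does C7-C9. The changed group sits directly on C9, an atom that gains a bond. Each product is a saturated five-membered ring of one oxygen, one nitrogen and three carbons, with no formal charges. Around the ring, O1 is bonded to N5, N5 to C3, C3 to C7, C7 to C9, and C9 back to O1. The phenyl ring stays on N5, and C9 keeps the formyl or methoxy group.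

The zero of both barriers is the separated molecules; the barriers are told in electronic energy, in the gas phase; two barriers that lie 1.0 kcal/mol or less apart count as too close to call; the energies at both levels rest on the geometries optimised at B3LYP-D3(BJ)/def2-SVP. At M06-2X/def2-TZVP, the formyl member has a barrier of 5.0 kcal/mol and the methoxy member one of 7.9 kcal/mol; the formyl member's is the lower by 2.9 kcal/mol. At ωB97M-V/def2-TZVP the calculation gives 4.8 kcal/mol for the formyl member and 7.4 kcal/mol for the methoxy member; between the two lies a gap of 2.6 kcal/mol, the formyl member being the lower. The formyl member's barrier moves by -0.2 kcal/mol from M06-2X/def2-TZVP to ωB97M-V/def2-TZVP, the methoxy member's by -0.5 kcal/mol; the gap between the two, counted as the methoxy member's barrier less the formyl member's, changes from +2.9 kcal/mol to +2.6 kcal/mol, by 0.3 kcal/mol. With 268 pairs of 330 reactions of this class counted, a gap moves by 0.2 kcal/mol in the median where a barrier moves by 0.7 kcal/mol (sizes alone), and by 0.5 kcal/mol or less in eight pairs of ten; of the 170 pairs whose gap is called at M06-2X/def2-TZVP, the order is kept at ωB97M-V/def2-TZVP by 159, turned round by none and too close to call for 11; this pair is among those counted. If a further pair of this class is in question, the gap at ωB97M-V/def2-TZVP is estimated as the gap at M06-2X/def2-TZVP, plus or minus 0.5 kcal/mol in eight cases of ten; a single barrier is another matter: its median move, 0.7 kcal/mol, is at least twice the gap's, 0.2 kcal/mol; the 0.5 kcal/mol comes from the spread of the gaps' moves and holds nothing of the error of either level. Worked on this pair: a move of 0.3 kcal/mol, within the 0.5 kcal/mol that eight of ten keep; the pair's order holds: the formyl member has the lower barrier at M06-2X/def2-TZVP and at ωB97M-V/def2-TZVP.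

How often such an estimate holds was counted on some computed cases of the class; for further cases it may hold less often.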